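`C[C:9](=[CH2:2])[C:4](c1ccoc1)=[N+:1]=[N-:7]`

Notes for later, groups on the reacting atoms: a furan ring and the diazo group share C4, and a methyl group sits on the neighbouring C9, in `C[C:9](=[CH2:2])[C:4](c1ccoc1)=[N+:1]=[N-:7]>>C[C:9]1=[C:4](c2ccoc2)[N:1]=[N:7][CH2:2]1`. The step drawn here, read from left to right, is a 1,5-electrocyclisation of a vinyldiazo compound to a 3H-pyrazole. The reactant is an open chain of five atoms, C2, C9, C4, N1, N7. C2 is a methylene end, double-bonded to C9. C9 is joined to C4 by a single bond, and C4 to N1 by a carbon-nitrogen double bond. N1 carries a formal positive charge and the terminal N7 a formal negative one. One bond forms: C2-N7, between the two ends of that chain. C9-C4 rises to a double bond, and C2-C9 drops to a single bond. The carbon-nitrogen bond at C4 is drawn single in the product, and the formal charges are gone. What is new in the product is a five-membered ring, in which C2 is a ring methylene bonded to N7, and C4, bearing the furan ring, is double-bonded to the methyl-bearing C9. Geometries from B3LYP-D3(BJ)/def2-SVP; on them electronic energies in the gas phase, barriers from the reactant at its lowest located minimum. This step's barrier reads 22.8 kcal/mol at B3LYP-D3(BJ)/def2-SVP and 24.0 kcal/mol at ωB97M-V/def2-TZVP, a move by +1.2 kcal/mol. Of its class 99 steps are computed alike: for them that move has a median of +0.7 kcal/mol, and eight of ten lie between -0.3 kcal/mol and +1.2 kcal/mol: this step lies at the upper edge of that span. In size the class's median move, +0.7 kcal/mol, stays under the allowance, so the allowance matters more; the ωB97M-V/def2-TZVP barrier of a next step computed alike is estimated from its B3LYP-D3(BJ)/def2-SVP barrier by adding the class's median, and 1.0 kcal/mol is the allowance: among the steps counted the allowance covered eight of ten or more. This step's own barriers, 22.8 kcal/mol at B3LYP-D3(BJ)/def2-SVP and 24.0 kcal/mol at ωB97M-V/def2-TZVP, differ by 1.2 kcal/mol; the median puts the sum at 23.5 kcal/mol, a distance of 0.5 kcal/mol: within the allowance. The 99 steps counted include this step.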